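`COC(=O)[N+:8](=[O:3])[O-:4].CO[CH:2]=[CH2:9]`

The question is how far the barrier of this addition differs from level to level when one set of geometries serves for all of them.

The bonds change in a ring of five atoms at the saddle point, N8, O3, C9, C2 and O4, and the transition state is exo. Two molecules supply these atoms. In `COC(=O)[N+:8](=[O:3])[O-:4]` the nitrogen N8 carries the methoxycarbonyl group and the two oxygens O3 and O4, with a formal positive charge on N8 and a formal negative charge on O4. In `[CH2:9]=[CH:2]OC` the double bond joins C2 and C9, and C2 bears the methoxy group. Two new bonds form, O3-C9 and O4-C2. The C9-C2 double bond drops to a single bond, and O3-N8 drops to a single bond as well. The drawn product `COC(=O)[N:8]1[O:3][CH2:9][C@H:2](OC)[O:4]1` has a ring of five atoms, with N8 between O3 and O4 and the methoxy group still on C2.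

The saddle point and the minima on both sides were optimised at B3LYP-D3(BJ)/def2-SVP, and every other level in this answer is a single point on those geometries. The level is B3LYP-D3(BJ)/def2-SVP in the gas phase and the energies are given in electronic energy, unless something else is named; a barrier is counted from the separated molecules. What does each change of level do to the barrier? How high is the barrier at each level? And what is the reaction energy at each?

The first change is one of basis set alone: in electronic energy in the gas phase, the change from B3LYP-D3(BJ)/def2-SVP to B3LYP-D3(BJ)/6-31G(d)//B3LYP-D3(BJ)/def2-SVP lowers the barrier, counted from the separated molecules, by 2.0 kcal/mol. A second level on that same basis set comes next: in electronic energy in the gas phase, the change from B3LYP-D3(BJ)/def2-SVP to M06-2X/6-31G(d)//B3LYP-D3(BJ)/def2-SVP raises the barrier, counted from the separated molecules, by 2.3 kcal/mol. Back on the basis set of the geometries, the next level gives this result: in electronic energy in the gas phase, the change from B3LYP-D3(BJ)/def2-SVP to PBE0-D3(BJ)/def2-SVP//B3LYP-D3(BJ)/def2-SVP moves the barrier, counted from the separated molecules, by 0.3 kcal/mol, which counts as about the same. The remaining level uses that basis set too: in electronic energy in the gas phase, the change from B3LYP-D3(BJ)/def2-SVP to ωB97X-D/def2-SVP//B3LYP-D3(BJ)/def2-SVP raises the barrier, counted from the separated molecules, by 5.4 kcal/mol.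

With the shifts stated, the barriers themselves stand in the same order of levels: on the geometries optimised at B3LYP-D3(BJ)/def2-SVP, the saddle point's and those of the minima on both sides, the barrier in electronic energy above the separated molecules in the gas phase comes to 17.2 kcal/mol at B3LYP-D3(BJ)/def2-SVP, 15.2 kcal/mol at B3LYP-D3(BJ)/6-31G(d), 19.5 kcal/mol at M06-2X/6-31G(d), 17.5 kcal/mol at PBE0-D3(BJ)/def2-SVP and 22.5 kcal/mol at ωB97X-D/def2-SVP.

Now the reaction energies, taken in that order again. The level of the geometries gives a reaction energy of -20.6 kcal/mol in electronic energy between the separate, relaxed molecules of the two sides at B3LYP-D3(BJ)/def2-SVP in the gas phase. The change of basis set gives a reaction energy of -24.1 kcal/mol in electronic energy between the separate, relaxed molecules of the two sides at B3LYP-D3(BJ)/6-31G(d)//B3LYP-D3(BJ)/def2-SVP in the gas phase. The second level on that basis set gives a reaction energy of -34.7 kcal/mol in electronic energy between the separate, relaxed molecules of the two sides at M06-2X/6-31G(d)//B3LYP-D3(BJ)/def2-SVP in the gas phase. Next comes a reaction energy of -25.5 kcal/mol in electronic energy between the separate, relaxed molecules of the two sides at PBE0-D3(BJ)/def2-SVP//B3LYP-D3(BJ)/def2-SVP in the gas phase. The remaining level gives a reaction energy of -24.7 kcal/mol in electronic energy between the separate, relaxed molecules of the two sides at ωB97X-D/def2-SVP//B3LYP-D3(BJ)/def2-SVP in the gas phase.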